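The forecaster could see two drawn reactants, the product, the list of bonds that change, and the level and medium of the calculation; it could see no computed number. The reactants are the enol `O[CH:7]=[CH2:6]` and the enone `C=[C:2](C)[C:1](=O)CC`, and the single product is `C=[C:2](C)[CH:7](O)[CH2:6][C:1](=O)CC`. In the enol, C7 bears the hydroxyl group and C6 is the methylene carbon. In the enone, C1 is the carbonyl carbon and C2 is the neighbouring alkene carbon, which carries a methyl group and a terminal methylene group. Set beside the product, the reactants show what must change: C7-C2 forms, C6-C1 forms and C1-C2 breaks. The carbonyl group and the methylene double bond of the enone are drawn alike on both sides, and C7 is an alcohol carbon in the product. The four reacting atoms make up a ring of four at the transition state.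

The forecaster reasoned that a four-membered cyclic transition state of this kind should be expensive whatever the substituents. It thought that stretching C1-C2 would leave an acyl fragment at C1 and, mistakenly, an allyl-type fragment at C2 (that fragment is in fact vinylic, with no allylic stabilisation), and on that premise it judged that both would be tolerably stabilised. The forecaster concluded that the cleavage of C1-C2 would therefore be the leading event and that this bond should be stretched well beyond a normal bond at the transition state. On the enol side, the forecaster argued that the hydroxyl group would push electron density toward C6, so that C6 should pair with the acyl carbon C1. It expected C6-C1 to be still long at the transition state, although further along than the other new bond. With one bond expected to be almost cleaved and the new bonds only partly made, the forecaster judged that the transition state would be central. For the barrier, the forecaster expected a large value, which it thought would be moderated by the fragments it took to be stabilised and by the polarised enol.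

The geometry comes next. The saddle point of the calculation shows lengths of 2.16 Å for C7-C2 and 1.63 Å for C6-C1 and 1.77 Å for C1-C2 at the transition state. For what the bond orders mean: bond orders are Wiberg bond orders in the IAO basis and charges are IAO charges, at B3LYP-D3(BJ)/def2-SVP on the data set's geometries. The calculation gives a bond order of 0.79 for C6-C1 at the transition state and a bond order of 0.65 for C1-C2. On how far each of these has changed: C6-C1 stands at 80% of its change in bond order, and C1-C2 stands at 36% of its change in bond order. The guess that the cleavage of C1-C2 would lead did not hold, as the formation of C6-C1 is further along. For the other new bond, C7-C2 stands at 30% of its change in bond order. Over the whole set, the three forming and breaking bonds have made 49% of their change in bond order on average. The charges at the two ends of the enol unit are -0.35 e on C6 and 0.21 e on C7.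

The energies need a convention: barriers are counted from the separate reactants, each as the data set optimised it on its own; unless something else is named they are given in electronic energy, in the gas phase, at B3LYP-D3/TZVP. Bond orders and charges are ours, at B3LYP-D3(BJ)/def2-SVP on the geometries of the RGD1 data set; the energies are that set's own, at B3LYP-D3/TZVP; the set assigned the saddle point to this reaction with a trained classifier, and it reports no path followed from it at a DFT level. The calculation gives a barrier of 60.0 kcal/mol in electronic energy at B3LYP-D3/TZVP in the gas phase (above the separate reactants, each as the data set optimised it on its own). Between the two sides it gives a reaction energy in electronic energy at B3LYP-D3/TZVP in the gas phase (between the molecules of the two sides, each as the data set optimised it on its own) that comes to -21.5 kcal/mol. For the back reaction it gives an 81.5 kcal/mol reverse barrier in electronic energy at B3LYP-D3/TZVP in the gas phase (above the product as the data set optimised it on its own).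

The verdicts can now be placed item by item. On the barrier: the blind forecast of 62.0 kcal/mol for the barrier in electronic energy at B3LYP-D3/TZVP in the gas phase (above the separate reactants, each as the data set optimised it on its own) came out 2.0 kcal/mol too high, which counts as a hit. On the look of the saddle point: the blind forecast that the transition state would be central holds: the saddle point is central. On the new bond to the carbonyl carbon: the blind forecast of 2.20 Å for C6-C1 at the transition state came out 0.57 Å too long. On the breaking bond: the forecast of 2.15 Å for C1-C2 came out 0.38 Å too long.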